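The step as drawn is `[H]/[N:4]=[CH:6]\C.C=[CH:8][C:7](C)(C)[NH2:5]>>C[C:7](C)=[NH:5].C=[CH:8][CH:6](C)[NH2:4]`. In the imine `[H]/[N:4]=[CH:6]\C` the carbon C6 carries a methyl group and a hydrogen, and the nitrogen N4, double-bonded to C6, carries one hydrogen. In the amine `C=[CH:8][C:7](C)(C)[NH2:5]` the carbon C7 carries two methyl groups, the amino nitrogen N5 and a vinyl group, attached through its inner carbon C8. C7 has no hydrogen of its own. N5 has two hydrogens, and H5 is the one that takes part in this step. Neither molecule carries a formal charge as drawn. Steps of two public data sets, computed anew, with the same pattern of forming, breaking and order-changing bonds between the same elements make up its class.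

The imine and the amine trade parts here. The vinyl group leaves C7 for C6: C7-C8 breaks and C8-C6 forms. H5 leaves N5 for N4: N5-H5 breaks and H5-N4 forms. That makes two bonds formed and two broken. C7-N5 rises to a double bond, and C6-N4 drops to a single bond. At the saddle point the reacting atoms C6, C8, C7, N5, H5 and N4 form a ring of six atoms. The end carbon of the vinyl group is no reacting atom, and its double bond to C8 is drawn on both sides of the arrow. The methyl groups stay where they are.

The new imine, `C[C:7](C)=[NH:5]`, has C7 bearing its two methyl groups and a double bond to N5, which keeps one hydrogen. The new amine, `C=[CH:8][CH:6](C)[NH2:4]`, has C6 bearing the vinyl group, a methyl group, a hydrogen and N4, which now has two hydrogens.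

Both barriers are electronic energies in the gas phase, counted from the separated molecules, on geometries from B3LYP-D3(BJ)/def2-SVP. From B3LYP/def2-SVP to B3LYP-D3(BJ)/def2-SVP this step's barrier goes from 59.8 kcal/mol to 51.9 kcal/mol: by -7.9 kcal/mol. Among the 88 steps of its class computed alike the median move is -7.2 kcal/mol; between -8.4 kcal/mol and -5.7 kcal/mol lie eight of ten: this step lies inside that span. What to allow for on a next step of this class computed alike: 1.5 kcal/mol around the barrier at B3LYP/def2-SVP with the class's median added, as in eight of ten or more of these steps. This step's own sum, 52.6 kcal/mol, misses its barrier at B3LYP-D3(BJ)/def2-SVP by 0.7 kcal/mol: within the allowance; without the median added the miss is 7.9 kcal/mol; this step is itself among the 88 steps counted.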